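`O(C)c1ccc(cc1-c1[nH][c:6]([C@H:3]2[N:5]([CH2:8]C)[CH2:2][CH2:7][CH2:1][CH2:4]2)cc1)S(CC)(=O)=O`

Three rings make up this molecule, joined in a line by single bonds: a benzene ring, a pyrrole and a piperidine. The benzene ring carries a methoxy group and, opposite it, an ethylsulfonyl group, while the ring carbon beside the methoxy-bearing carbon holds the pyrrole through a carbon flanking the pyrrole nitrogen. The other carbon flanking that nitrogen, C6, is bonded to C3 of the piperidine, and N5, the ring nitrogen next to C3, carries an ethyl group through C8. The molecule is drawn here: `O(C)c1ccc(cc1-c1[nH][c:6]([C@H:3]2[N:5]([CH2:8]C)[CH2:2][CH2:7][CH2:1][CH2:4]2)cc1)S(CC)(=O)=O`. The moving part is the saturated ring, read around as C2-C7-C1-C4-C3-N5, with N5 bonded back to C2. The motion is a piperidine ring moving out of its chair. C6 on C3 is equatorial and C8 on N5 is equatorial in the starting chair. A neural network potential named OrbMol v2 produced the structures and energies.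

The forecaster, given only the drawing and the motion, reasoned that the ring had to cross a crest with several ring bonds eclipsed, and took a plain saturated carbon ring as the reference. Exchanging one carbon for nitrogen removed a hydrogen and shortened two bonds, which was judged to ease torsional strain at the crest and to start the estimate a little below that parent. The pyrrole and the ethyl group, gauche across the C3-N5 bond, were thought to crowd each other and lift the starting form a little, whereas the twist form offered them a more open dihedral and a lower end point than in the parent ring. A weak contact from the pyrrole hydrogen toward the nitrogen lone pair was taken to favour the chair a little, though rotation about the C3-C6 bond could keep most of it in the twist form. The distant aryl sulfone was set aside as doing almost nothing. The forecaster then settled on one figure for the crest and one for the end point.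

The potential aims to copy ωB97M-V/def2-TZVPD. From the chair the ring passes to a twist-boat. The total pucker of the ring reads 0.58 Å at the top, against 0.57 Å in the chair and 0.79 Å in the twist-boat. The total of the bond angles around N5 moves from about 335° through 334° at the top to about 335°. Values are gas-phase electronic energy, measured from the starting form. The climb out of the starting form meets a barrier of 10.6 kcal/mol. A single starting conformer lies behind the barrier. The guess for the barrier, 10.0 kcal/mol, came out 0.6 kcal/mol too low. The second minimum sits 4.1 kcal/mol above the first. The profile also holds a return barrier of 6.5 kcal/mol. On end minus start the forecaster said 4.7 kcal/mol, which is 0.6 kcal/mol too high. This is the first leg of a ring inversion; the way on to the other chair was not computed.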